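`C[C@@H:1]1[CH2:9][C@@H:10]2[CH:11]=[CH:4][C@H:7]1[CH:6]=[CH:2]2`

A methyl group sits on C1, one of the reacting atoms, and next to it C9 is a methylene carbon bearing two hydrogens: `C[C@@H:1]1[CH2:9][C@@H:10]2[CH:11]=[CH:4][C@H:7]1[CH:6]=[CH:2]2>>C[CH:1]=[CH2:9].[cH:10]1[cH:11][cH:4][cH:7][cH:6][cH:2]1`. The step drawn here, read from left to right, is a retro-Diels-Alder loss of an alkene from a bicyclooctadiene to an arene. The reactant `C[C@@H:1]1[CH2:9][C@H:10]2[CH:2]=[CH:6][C@@H:7]1[CH:4]=[CH:11]2` is a bicyclic hydrocarbon with eight ring carbons and one methyl substituent. Its two bridgeheads are C7 and C10, each bearing one hydrogen. Three bridges link them. In the saturated bridge, C1 is bonded to C7 and C9 is bonded to C10. In one alkene bridge, C11 stands on C10 and C4 on C7, with a double bond C11-C4. In the other, C2 stands on C10 and C6 on C7, with a double bond C6-C2. Each of these four alkene carbons bears one hydrogen and no substituent. C1, C7 and C10 are stereocentres as drawn. Two bonds break in this step, C10-C9 and C7-C1: these are the two bonds that tie the saturated bridge to the bridgeheads. No bond forms between atoms that are unbonded in the reactant. C1-C9 rises to a double bond, and the former bridge is propene, `[CH2:9]=[CH:1]C`, in which C1 bears the methyl group and one hydrogen and C9 is a methylene end. In benzene, `[cH:10]1[cH:11][cH:4][cH:7][cH:6][cH:2]1`, the carbons C10, C11, C4, C7, C6 and C2 make up the new arene ring, each bearing one hydrogen. C10-C11, C10-C2, C4-C7 and C7-C6 gain double-bond character, and C11-C4 and C6-C2, drawn as double bonds in the reactant, are now ring bonds drawn alike with those four. Counted from the reactant at its lowest located minimum; in this class one molecule passes through the saddle point; all at B3LYP-D3(BJ)/def2-SVP in the gas phase, the geometries and harmonic frequencies too. Added here is the change in zero-point energy, the energy that a molecule's vibrations keep even at absolute zero. This reaction's barrier: 28.5 kcal/mol in electronic energy, 25.9 kcal/mol with zero-point energy; the correction is -2.6 kcal/mol. 113 reactions counted for the class: a median correction of -2.7 kcal/mol, four in five between -3.0 kcal/mol and -2.5 kcal/mol. For a further reaction of the class: its electronic barrier less 2.7 kcal/mol, margin 0.3 kcal/mol: enough in at least four of five counted reactions. What the median correction gives here, 25.8 kcal/mol, misses the computed 25.9 kcal/mol by 0.1 kcal/mol: inside the margin. With the geometries unchanged, a better level, ωB97M-V/def2-TZVP, gives this step an electronic barrier of 35.5 kcal/mol.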